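In `[CH:3](/C(c1c(OC)cccc1)=O)=[CH:8]\CCc1ccccc1.o1[cH:5][cH:2][cH:7][cH:6]1>>c1cccc(OC)c1C([C@@H:3]1[C@@H:6]2O[C@H:5]([C@H:8]1CCc1ccccc1)[CH:2]=[CH:7]2)=O`, C3 of the substrate carries the ketone carbonyl group, and the carbonyl carbon is bonded in turn to a phenyl ring with a methoxy group on the ring carbon beside the point of attachment. C8, the other alkene carbon, carries a two-carbon chain ending in a phenyl ring. In the furan, C5 and C6 are the two ring carbons bonded to oxygen, each bearing a hydrogen, and C2 and C7 are the other two ring carbons. In kind, the step is a Diels-Alder reaction. Two bonds form, C8-C5 and C3-C6, and in the product the oxygen bridges C5 and C6. C3-C8 falls to a single bond, C5-C2 and C7-C6 drop to single bonds as well, and C2-C7 turns into a double bond. One new bond thus joins the chain-bearing carbon to the furan, and the other joins the carbon beside the carbonyl group to the furan. Do C8-C5 and C3-C6 have one length at the transition state, or two? C3-C6 at the transition state, 2.31 Å, is longer than C8-C5, 1.97 Å. The same two bonds come to C8-C5 at 1.55 Å at the path's product end and C3-C6 at 1.57 Å at the end of the path. How far has each bond changed at the saddle point? Bond orders (Wiberg) and charges are those of GFN2-xTB. The new bonds show C8-C5 with a bond order of 0.44 at the saddle point and C3-C6 with a bond order of 0.25. Within the substrate there is C3-C8 with a bond order of 1.41. The furan ring has C5-C2 with a bond order of 1.27, C2-C7 with a bond order of 1.54 and C7-C6 with a bond order of 1.35. Which partner gives electrons to the other? The furan has given up electron density at the saddle point, and the substrate has taken up electron density at the transition state. What is the barrier, and what reaction energy goes with the step? Gas-phase electronic energy is meant, measured from the two partners' complex. OrbMol v2 (a neural network potential) gave energies and geometries. The potential imitates ωB97M-V/def2-TZVPD. A small network taught on similar steps at the potential's target DFT level corrected both geometries and energies. For the forward direction the computation shows a 25.0 kcal/mol barrier. For the step as a whole there is a reaction energy of -6.1 kcal/mol between the two end minima. A single arrangement and conformer of the partners was followed, and a lower one may exist. The carbonyl group on the alkene lies away from the diene (exo), and the other approach is not told here.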